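`O=C(c1c(c2c(s1)nccc2[O:3][C@H:7]1[CH2:6][CH2:8][O:4][CH2:5][C@@H:1]1[CH3:2])N)N`

Across this step every bond stays in place, and the stereocentres at C1 and C7 keep their configuration, as does the fused pair of thiophene and pyridine rings with its primary amide and its amino group: `O=C(c1c(c2c(s1)nccc2[O:3][C@H:7]1[CH2:6][CH2:8][O:4][CH2:5][C@@H:1]1[CH3:2])N)N`. The moving part is the ring C1-C5-O4-C8-C6-C7, which holds one oxygen, O4, between C5 and C8. Its substituted carbons are bonded to each other: C1 carries the methyl group C2, and C7 carries O3, the ether oxygen that ties this ring to the pyridine ring. C5, C8 and C6 carry hydrogens alone. The motion is a tetrahydropyran ring moving out of its chair. The drawing fixes the connections and the configurations at C1 and C7, yet it leaves the shape of the ring open. Which chair is the start, and where do C2 and O3 point in it? Where does the ring arrive, and how far does its puckering change on the way? What does the climb cost, and where does the end lie against the start? The source of structures and energies is OrbMol v2, which is a neural network potential. The chair is the one in which C2 on C1 is equatorial and O3 on C7 is equatorial. From the chair the ring goes over to a twist-boat. The methyl group and O3 stay on their ring carbons throughout, and the fused system travels with O3. The potential mimics ωB97M-V/def2-TZVPD. The ring's puckering amplitude goes from 0.57 Å in the chair to 0.58 Å at the top and to 0.79 Å in the twist-boat. Gas-phase electronic energy is meant, measured from the starting form. The step asks for a climb of 10.8 kcal/mol to the saddle point. The path was followed from a single initial conformer. The end lies 5.7 kcal/mol above the start. The saddle point leaves 5.1 kcal/mol for the reverse step. The step ends short of the opposite chair, which was not computed.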